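`C[N+:5](C)([O-:1])[CH2:2]/[CH:6]=[CH:9]/c1ccco1`

Which bonds change when this amine oxide with a furan ring in its side chain rearranges, and how high is the barrier?

Let us begin at the nitrogen. N5 carries a positive formal charge and bears two methyl groups, the negatively charged O1 and the methylene carbon C2, which has two hydrogens. C2 is bonded to C6, a carbon with one hydrogen, and C6 is joined by a double bond to C9. C9 carries one hydrogen and a furan ring, attached through the ring carbon next to the ring oxygen. The step as drawn runs `C[N+:5](C)([O-:1])[CH2:2]/[CH:6]=[CH:9]/c1ccco1>>C[N:5](C)[O:1][C@@H:9](c1ccco1)[CH:6]=[CH2:2]`.

As drawn, from left to right, this step is a [2,3]-Meisenheimer rearrangement of an allylic amine oxide.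

The drawing shows one bond forming and one breaking: C9-O1 forms, and C2-N5 breaks. The double bond of the three-carbon chain changes place: C9-C6 drops to a single bond, and C6-C2 rises to a double bond. In the product, C2 is the terminal methylene of a new vinyl group, and C9 bears O1, the furan ring, C6 and one hydrogen, with its configuration drawn as a stereocentre. N5 and O1 carry no formal charge in the product.

In the steps of this class one molecule passes through the saddle point; either barrier is a height above the reactant at its lowest located minimum; energies, harmonic frequencies and geometries are from B3LYP-D3(BJ)/def2-SVP, the gas ideal, 1 atm, 298.15 K. From electronic to Gibbs free energy a barrier adds three changes: zero-point energy, thermal enthalpy, and entropy times minus the temperature. The correction of -1.6 kcal/mol carries this step's electronic barrier, 9.8 kcal/mol, to the barrier in free energy, 8.2 kcal/mol. 91 steps counted for the class: a median correction of -1.2 kcal/mol, four in five between -2.1 kcal/mol and -0.3 kcal/mol; this step's correction lies inside that range. Expect a further step's barrier in free energy to be its electronic barrier less 1.2 kcal/mol, with a margin of 0.9 kcal/mol, as in at least four of five counted steps of the class. For this step the median correction gives 8.6 kcal/mol, the computed barrier 8.2 kcal/mol: a gap of 0.4 kcal/mol, inside the margin. This step's electronic barrier is better taken from ωB97M-V/def2-TZVP, which on the same geometries gives 21.4 kcal/mol.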